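`CC(=O)[C:3]#[N+:9][O-:2].CS[C:8]#[C:1]C`

The ring of reacting atoms at the saddle point has five members, C3, N9, O2, C1 and C8, and they come from two molecules: `CC(=O)[C:3]#[N+:9][O-:2].CS[C:8]#[C:1]C>>CS[c:8]1[c:3](C(C)=O)[n:9][o:2][c:1]1C`. As drawn, from left to right, this step is a 1,3-dipolar cycloaddition of a nitrile oxide to an alkyne.

Which atoms does the nitrile oxide bring? It supplies a chain of three: C3, N9 and O2. C3 is triple-bonded to N9, which carries a formal positive charge. O2 is singly bonded to N9 and carries a formal negative charge. Beyond this chain, C3 bears an acetyl group, attached through its carbonyl carbon.

And the alkyne? It brings the other two ring members, C8 and C1, joined by a triple bond. C8 bears a methylthio group, attached through sulfur, and C1 bears a methyl group. The two ends of the triple bond therefore carry different groups.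

Which end meets which? As drawn, C3-C8 forms between the acetyl-bearing carbon and the sulfur-bearing carbon. O2-C1 forms between the terminal oxygen of the nitrile oxide and the methyl-bearing carbon. Two bonds form, and every atom of the two reactants stays in the product.

What becomes of the triple bonds? C3-N9 is a triple bond in the nitrile oxide and C8-C1 is a triple bond in the alkyne. In the product, both are bonds of the new ring.

What is new in the product? It is one molecule with no formal charges, built on a five-membered ring of three carbons, a nitrogen and an oxygen, with the nitrogen and the oxygen as neighbours. Each ring carbon bears one substituent: acetyl, methylthio or methyl.

B3LYP-D3(BJ)/def2-SVP for energies, geometries and harmonic frequencies alike, ideal gases at 298.15 K and 1 atm each; in this class two molecules meet at the saddle point, and barriers count from the separated molecules. From electronic to Gibbs free energy a barrier adds three changes: zero-point energy, thermal enthalpy, and entropy times minus the temperature. In electronic energy 9.7 kcal/mol, in free energy 23.1 kcal/mol: this reaction's correction comes to +13.4 kcal/mol. Two molecules become one unit at the saddle point, so free motion turns into vibration: the entropy term alone comes to +13.4 kcal/mol. In the 118 reactions counted for this class the median correction is +13.4 kcal/mol, four in five from +11.8 kcal/mol to +15.2 kcal/mol; here it lies inside that range. Among these reactions a correction of +13.4 kcal/mol brought the electronic barrier to the one in free energy, within a margin of 1.8 kcal/mol, in at least four cases in five. Here: 23.1 kcal/mol by the sum, 23.1 kcal/mol by the calculation: 0.0 kcal/mol apart, inside the margin.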